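How high is the barrier when one molecule has to split into two with no partner at hand? The step as drawn is `CC(C)c1ccnc(-c2nc3nc(C(=O)O)nc(N([C@H](C)C4CCC4)[C:5](=[O:2])[O:4][C:8](C)(C)[CH3:3])c3n2Cc2ccc(C(F)(F)F)cc2)c1>>CC(C)c1ccnc(-c2nc3nc(C(=O)O)nc(N([C@H](C)C4CCC4)[C:5]([OH:2])=[O:4])c3n2Cc2ccc(C(F)(F)F)cc2)c1.C[C:8](C)=[CH2:3]`. The drawing shows a loss of isobutene from a tert-butyl carbamate.

Read the left side first. C5 carries the nitrogen, a double bond to O2 and a single bond to O4. O4 is joined to C8, and C8 carries two methyl groups besides C3, the methyl carbon that holds H3. The nitrogen on C5 also bears the fused ring system and a carbon with a methyl group and a cyclobutane ring. The carboxylic acid on the fused ring system looks the same on both sides.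

Now the right side. One bond forms, O2-H3. Two bonds break, O4-C8 and C3-H3. C5-O2 becomes a single bond, C5-O4 rises to a double bond, and C8-C3 becomes double.

Bond orders will help here, and the Wiberg bond orders were computed with GFN2-xTB. How far has O4-C8 stretched at the saddle point? Where does H3 stand between C3 and O2? What bond orders do C5-O2, C5-O4 and C8-C3 carry there?

The reactant has O4-C8 of length 1.47 Å at the path's start and C3-H3 at 1.09 Å at the path's reactant end. The product with the new hydroxyl group has an O2-H3 length of 0.98 Å at the end of the path. The transition state shows 1.41 Å for O2-H3 and 2.20 Å for O4-C8 and 1.25 Å for C3-H3. Around H3 that structure has O2-H3 with a bond order of 0.27 and C3-H3 with a bond order of 0.55. The same structure has O4-C8 with a bond order of 0.19. Among the bonds that change their order, it has C5-O2 with a bond order of 1.35, C5-O4 with a bond order of 1.44 and C8-C3 with a bond order of 1.36.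

That leaves the opening question, and the energies come next. The origin of structures and energies is OrbMol v2 (a neural network potential). The potential was built to copy ωB97M-V with def2-TZVPD. The electronic energies were corrected by a small network trained on similar steps at the potential's target DFT level. Values are gas-phase free energy (298 K, 1 atm, low modes after Grimme), counted from the minimum at the start of the path. For this step the calculation shows an activation barrier of 35.2 kcal/mol. Where does the step finish? It closes with a reaction energy that comes to 7.5 kcal/mol, between the minima at either end, where the products remain together as one complex. The barrier rests on a single starting conformer. The correction enters the electronic energy only, and the thermal terms are the potential's own.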